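Bonds to make and break, labels on the reacting atoms: `CC(=O)OC[C:6]1=[CH:8][O:7][C:5]1(C)C>>CC(=O)OC[C:6]([CH:8]=[O:7])=[C:5](C)C`. The step drawn here, read from left to right, is a four-electron ring opening of a 2H-oxete. On the left stands a four-membered ring of one oxygen and three carbons, with one double bond in the ring. O7 is bonded to C5 and to C8; C8 carries one hydrogen and is double-bonded to C6, and C6 is bonded to C5. C5 carries two methyl groups. C6 carries a methylene group that leads through an oxygen to an acetyl group, an acetate ester on a side arm. On the right stands an open-chain unsaturated aldehyde with no ring. O7-C5 breaks, and the drawing has no new bond between atoms that were apart. O7-C8 rises to a double bond. O7 is now a carbonyl oxygen with C8 as its one partner, and C8 is the aldehyde carbon. C8-C6 drops to a single bond. C6-C5 rises to a double bond. One end of that double bond, C5, holds the two methyl groups; the other end, C6, holds the aldehyde carbon and the methylene group of the ester arm. The two methyl groups on C5 are alike, so this double bond has no geometric isomers to tell apart. Reaction energies are differences between the reactant and the product, each at its lowest located minimum; both levels are run on one set of geometries, from B3LYP-D3(BJ)/def2-SVP; the energies are electronic, in the gas phase. From B3LYP-D3(BJ)/def2-SVP to ωB97M-V/def2-TZVP this step's reaction energy goes from -21.5 kcal/mol to -17.1 kcal/mol; that is a shift of +4.4 kcal/mol. Among the 319 steps counted for this class, the median shift is +4.3 kcal/mol and eight of ten fall between +2.6 kcal/mol and +5.8 kcal/mol; this step, one of those counted, lies inside that span. With a further step of this class in hand, its reaction energy at B3LYP-D3(BJ)/def2-SVP plus 4.3 kcal/mol stands for the one at ωB97M-V/def2-TZVP; the margin is 1.7 kcal/mol, that span's farthest reach from its median; it is the shift's spread that the margin measures: how near either level comes to the true value is another matter. For this step the rule yields -21.5 kcal/mol plus 4.3 kcal/mol, that is -17.2 kcal/mol, where ωB97M-V/def2-TZVP gives -17.1 kcal/mol, a gap of 0.1 kcal/mol, inside the margin.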